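`CC(C)/[CH:5]=[S+:1]/[O-:7].O=C[CH:2]=[CH2:9]>>CC(C)[C@H:5]1[S:1][O:7][C@H:2](C=O)[CH2:9]1`

`CC(C)/[CH:5]=[S+:1]/[O-:7].c1csc([CH:2]=[CH2:9])n1>>CC(C)[C@H:5]1[S:1][O:7][C@H:2](c2nccs2)[CH2:9]1`

Read from left to right, both reactions drawn here are of one class: each is a 1,3-dipolar cycloaddition of a sulfine (a thiocarbonyl oxide) to an alkene.

The two reactions differ in one group, which stands on C2 of the alkene, an atom that gains a bond: the formyl member has a formyl group there, and the thiazol-2-yl member has a thiazol-2-yl ring. That ring is a five-membered ring with one sulfur and one nitrogen, joined to C2 through the carbon between these two atoms. The sulfine is the same in both members: its sulfur, S1, is doubly bonded to C5 and singly bonded to O7, with a formal plus charge on S1 and a formal minus charge on O7. C5 carries one hydrogen and an isopropyl group. In the alkene, a terminal methylene carbon, C9, is doubly bonded to C2. Two bonds form in both reactions, C5-C9 and O7-C2. C5-S1 drops to a single bond, C9-C2 drops to a single bond, and no bond breaks as drawn. Each product is a saturated five-membered ring of S1, O7, C2, C9 and C5, with the isopropyl group on C5 and the varied group on C2.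

At 1.0 kcal/mol or less a gap counts as too close to call; every barrier below is an electronic energy in the gas phase; for either member a barrier is the height above the separated molecules; each structure is the one optimised at B3LYP-D3(BJ)/def2-SVP, whatever the level of its energy. The members are compared by their exo transition states, and the endo ones are left out.

For the formyl member the barrier at B3LYP/def2-SVP is 13.1 kcal/mol, for the thiazol-2-yl member it is 12.6 kcal/mol: the two lie 0.5 kcal/mol apart, too close to call.

At B3LYP-D3(BJ)/def2-SVP one finds a barrier of 4.6 kcal/mol for the formyl member and of 3.2 kcal/mol for the thiazol-2-yl member; the thiazol-2-yl member's is the lower by 1.4 kcal/mol.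

Between B3LYP/def2-SVP and B3LYP-D3(BJ)/def2-SVP the two barriers move by -8.5 kcal/mol (the formyl member) and -9.4 kcal/mol (the thiazol-2-yl member); the gap, the thiazol-2-yl member's barrier less the formyl member's, goes from -0.5 kcal/mol to -1.4 kcal/mol: a move of 0.9 kcal/mol.

Taking the counted pairs of the class together, 436 pairs of 356 reactions, 10.2 kcal/mol is the median size of a barrier's move and 0.6 kcal/mol that of a gap's; eight of ten gaps move by 1.1 kcal/mol or less; of the 280 pairs whose gap is called at B3LYP/def2-SVP, the order at B3LYP-D3(BJ)/def2-SVP is the same in 250, the reverse in none and too close to call in 30; the count takes in this pair too.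

Turning to a further pair of the class, the gap at B3LYP/def2-SVP stands for the gap at B3LYP-D3(BJ)/def2-SVP, give or take 1.1 kcal/mol in eight cases of ten; the barriers themselves move at least twice as far: 10.2 kcal/mol in the median against 0.6 kcal/mol; what is counted is what the change of level does to a pair's gap, not the error of either level.

Worked on this pair: a move of 0.9 kcal/mol, within the allowance of 1.1 kcal/mol; and an order that cannot be called at B3LYP/def2-SVP is called at B3LYP-D3(BJ)/def2-SVP: the lower barrier is the thiazol-2-yl member's.

How often such an estimate holds was counted on some computed cases of the class; for further cases it may hold less often.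

The def2-SVP basis is too small for the bonds of oxidised sulfur. Outside that comparison, on the same geometries, the more reliable ωB97M-V/def2-TZVP gives barriers of 16.9 kcal/mol for the formyl member and 15.2 kcal/mol for the thiazol-2-yl member.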